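`Fc1c(F)c(F)c([N:4]=[N+:5]=[N-:9])c(F)c1F.C1CC1[C:3]#[CH:7]`

Two bonds have to be made in this step, N4-C7 and N9-C3, and no bond has to be broken outright. The reaction as drawn is `Fc1c(F)c(F)c([N:4]=[N+:5]=[N-:9])c(F)c1F.C1CC1[C:3]#[CH:7]>>Fc1c(F)c(F)c(-[n:4]2[n:5][n:9][c:3](C3CC3)[cH:7]2)c(F)c1F`.

On the left stand two molecules. One has a six-membered carbon ring with five fluorine atoms on it, and the sixth ring carbon carries the azide group. That group is a chain of three nitrogen atoms: N4 is bonded to the ring, N5 stands in the middle and N9 is the open end. As drawn, N5 carries a positive formal charge and N9 a negative one. The other molecule is an alkyne with a cyclopropyl ring on one end. C3 is the alkyne carbon that bears this ring, and C7 is the one that bears hydrogen.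

Each new bond joins a nitrogen to a carbon: N4 goes to C7 and N9 goes to C3. On the right, N4, N5, N9, C3 and C7 are joined in a new ring, with no formal charges left in it. N5-N9 and C7-C3 are both kept as links of that ring. The fluorinated ring stays on N4, and the cyclopropyl ring stays on C3.

As drawn, from left to right, this step is a 1,3-dipolar cycloaddition of an azide to an alkyne.

What is open is the path itself, and two conventions come ahead of its numbers. Unless something else is named, an energy here is an electronic energy at B3LYP-D3(BJ)/def2-SVP in the gas phase and a barrier is counted from the complex of the two partners. The bond orders are of Wiberg's kind, in the IAO basis and the charges are IAO charges.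

What lengths do N4-C7 and N9-C3 show at the opening point of the path? Once 2% of the stretch of the path in which the bonds change lies behind, the electronic energy at B3LYP-D3(BJ)/def2-SVP in the gas phase has come to 15.3 kcal/mol above the complex of the two partners; N4-C7 measures 2.46 Å (bond order 0.07), N9-C3 measures 2.56 Å (0.07).

Where does the transition state lie? The transition state is reached at 33% of the stretch of the path in which the bonds change.

And what position does it take when judged by the bonds themselves? Judged by how far the bond changes have come at the transition state, 23% on average (under 40% early, over 60% late), the transition state is early; the per cent of the stretch says where it lies on the way, which is another measure. The path runs in one stage.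

How high is the transition state? The climb comes out as a barrier of 20.9 kcal/mol above the complex of the two partners, in electronic energy at B3LYP-D3(BJ)/def2-SVP in the gas phase. Beside it stands a barrier of 24.8 kcal/mol above the complex of the two partners, in electronic energy at ωB97M-V/def2-TZVP//B3LYP-D3(BJ)/def2-SVP in the gas phase.

What lengths and bond orders do N4-C7 and N9-C3 reach beyond the transition state? Once 74% of the stretch of the path in which the bonds change lies behind, the electronic energy at B3LYP-D3(BJ)/def2-SVP in the gas phase has come to 6.7 kcal/mol below the complex of the two partners; N4-C7 measures 1.81 Å (bond order 0.83), N9-C3 measures 1.55 Å (1.00).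

The path goes on beyond the point at 74% of that stretch: the energy there is still 53.3 kcal/mol above the minimum at the product end of the path. For the whole step, the calculation arrives at a reaction energy that comes to -60.0 kcal/mol between the minima at the two ends of the path, in electronic energy at B3LYP-D3(BJ)/def2-SVP in the gas phase.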